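`Clc1ccccc1[C:7]#[N+:2][O-:6].CC/[CH:8]=[CH:4]/C=O`

I start with the ring. Five atoms carry the change: C7, N2 and O6 from one molecule, C4 and C8 from the other. I write both down. The first is `Clc1ccccc1[C:7]#[N+:2][O-:6]`, where C7 hangs on the chlorophenyl ring, holds a triple bond to N2, and N2 carries the negatively charged O6. The second is `CC/[CH:8]=[CH:4]/C=O`, an alkene between C8 and C4. C8 bears the ethyl group. C4 bears the aldehyde group.

Now the product, `CC[C@H:8]1[O:6][N:2]=[C:7](c2ccccc2Cl)[C@@H:4]1C=O`. I trace the ring in it: C8, O6, N2, C7, C4, and round again to C8. Five members as drawn. I compare the drawings bond by bond. C7-C4 forms. O6-C8 forms. That is two new bonds, one at each end of the three-atom unit. C7-N2 drops to a double bond. C4-C8 drops to a single bond. I commit to that list and move on.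

What is open? How do the two new bonds share the path, one after the other or side by side? Where on the path does the top of the energy lie? How high is it?

I need conventions for what comes next. For the counting of bonding, bond orders are Wiberg bond orders in the IAO basis. For the energies, the level is B3LYP-D3(BJ)/def2-SVP in the gas phase and the energies are given in electronic energy, unless something else is named; a barrier is counted from the complex of the two partners.

I walk from the reactant end. What I want to see there is the two gaps, carbon to carbon and oxygen to carbon, and the energy that goes with them. In the calculation, at 4% of the stretch of the path in which the bonds change the electronic energy at B3LYP-D3(BJ)/def2-SVP in the gas phase is 8.9 kcal/mol above the complex of the two partners, with C7-C4 at 2.62 Å (bond order 0.05), O6-C8 at 2.48 Å (0.07).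

That is my starting picture. Next question: where is the top? On the computed path, the transition state lies at 42% of the stretch of the path in which the bonds change. And by the bond changes, judged by how far the bond changes have come, the transition state is early.

Now the height itself. The saddle point stands for a barrier of 16.0 kcal/mol in electronic energy above the complex of the two partners at B3LYP-D3(BJ)/def2-SVP in the gas phase. A second level on the same geometry yields a barrier of 18.2 kcal/mol in electronic energy above the complex of the two partners at ωB97M-V/def2-TZVP//B3LYP-D3(BJ)/def2-SVP in the gas phase.

I go over the top and look at the product side. The same two contacts are what I watch, along with the energy. Here at 75% of the stretch of the path in which the bonds change the electronic energy at B3LYP-D3(BJ)/def2-SVP in the gas phase is 2.4 kcal/mol above the complex of the two partners, with C7-C4 at 1.85 Å (bond order 0.74), O6-C8 at 1.82 Å (0.66).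

One question is left, the sharing of the path between the two new bonds. I take each bond's midpoint of change. For the carbon-carbon contact, C7-C4 reaches half of its change at 55% of the stretch of the path in which the bonds change. For the oxygen-carbon contact, O6-C8 reaches half of its change at 56% of that stretch. As for the sequence, along the path C7-C4 and O6-C8 change together.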